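`CC[S:7]([CH2:9][CH3:1])=[N:5]S(=O)(=O)c1ccc(Br)cc1`

Start with what sits at the reacting atoms. Sulfur S7 carries two ethyl groups, and nitrogen N5, drawn with a double bond to S7, carries a sulfonyl group whose benzene ring has a bromine in the para position. The reaction as drawn is `CC[S:7]([CH2:9][CH3:1])=[N:5]S(=O)(=O)c1ccc(Br)cc1>>[CH2:1]=[CH2:9].CC[S:7][NH:5]S(=O)(=O)c1ccc(Br)cc1`. As drawn, from left to right, this step is a syn elimination of a sulfilimine over five centres, the nitrogen taking the beta hydrogen, giving an alkene and a sulfenamide.

The left side is one molecule, the sulfilimine `CC[S:7]([CH2:9][CH3:1])=[N:5]S(=O)(=O)c1ccc(Br)cc1`. The right side is two molecules: ethene, `[CH2:1]=[CH2:9]`, and the sulfenamide `CC[S:7][NH:5]S(=O)(=O)c1ccc(Br)cc1`. One of the two ethyl groups on sulfur takes part in the change. Its methylene carbon C9 is bonded to S7, and its methyl carbon C1 carries H1 among its three hydrogens. Read along the atoms in order, H1, C1, C9, S7 and N5 make a chain of five, and the new bond joins the two ends of that chain. H1-N5 forms, and N5 in the sulfenamide carries that hydrogen. Two bonds are gone from the left side: H1-C1 breaks, which leaves C1 with two hydrogens, and C9-S7 breaks, which cuts the two carbons away from sulfur as one piece of two carbons. C1-C9, a single bond on the left, rises to a double bond in ethene. The link between sulfur and nitrogen, drawn double on the left, is drawn single on the right. Neither side shows a formal charge on any atom.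

Throughout this class one molecule becomes two; energies, geometries and harmonic frequencies alike come from B3LYP-D3(BJ)/def2-SVP, gas phase; the two reaction energies told here are taken between the separate, relaxed molecules of the two sides, as the product side's energy less the reactant side's. This step has an electronic reaction energy of 2.0 kcal/mol; with zero-point energy it stands at -0.8 kcal/mol: a correction of -2.8 kcal/mol. Zero-point energy is what vibrations hold even at absolute zero, and the correction is its change from the reactant side to the product side; where one molecule splits, some of its vibrations turn into translation and rotation of the two parts, which takes from the product side's zero-point energy. Over 8,900 computed steps of every class in which one molecule becomes two (up to 27 non-hydrogen atoms), the corrections centre on a median of -3.7 kcal/mol, with four in five between -5.0 kcal/mol and -2.4 kcal/mol; so the rule by the count of molecules reads, for a step of no known class: its electronic reaction energy less 3.7 kcal/mol, with 1.3 kcal/mol as the margin. Counting this class alone, 95 steps give a median correction of -2.6 kcal/mol, four in five between -3.0 kcal/mol and -2.3 kcal/mol; the step told here stands inside that range. The class's rule gives a further step's reaction energy with zero-point energy as its electronic reaction energy less 2.6 kcal/mol, and its margin is 0.4 kcal/mol, that range's farthest reach from its median, which covers at least four in five of the counted steps; the margins told here describe the correction's spread, not the reaction energy's accuracy. For this step the estimate by the count of molecules is -1.7 kcal/mol, the computed value -0.8 kcal/mol: 0.9 kcal/mol away, inside the count's margin of 1.3 kcal/mol. The class's rule, worked likewise: 2.0 kcal/mol less 2.6 kcal/mol gives -0.6 kcal/mol, and that lies 0.2 kcal/mol from the computed -0.8 kcal/mol, inside the class's margin of 0.4 kcal/mol; of the two the class's rule lands nearer. B3LYP-D3(BJ)/def2-SVP puts this step's electronic reaction energy too low: on the same geometries ωB97M-V/def2-TZVP gives +7.8 kcal/mol. With zero-point energy that makes +5.0 kcal/mol, which is uphill, not downhill.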